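`C=[C:6]1[NH:9][C:7](=O)[C@@H:3]1C`

The bonds change among four atoms: C3, C6, N9 and C7. In `C=[C:6]1[NH:9][C:7](=O)[C@@H:3]1C` they are joined as C3-C6, N9-C6, N9-C7 and C3-C7, a ring as drawn, with a methyl group on C3, a methylene group on C6 and the carbonyl oxygen on C7.

What happens to this ring? The products are `C=[C:6]=[CH:3]C` and `O=[C:7]=[NH:9]`. C3-C7 breaks and N9-C6 breaks. C3-C6 rises to a double bond and stays in the hydrocarbon piece. N9-C7 rises to a double bond and stays in the piece that holds nitrogen and oxygen. At the saddle point the reacting atoms form a ring of four atoms.

Where do the structures come from? The saddle point and the minima on both sides of it were optimised at B3LYP-D3(BJ)/def2-SVP in the gas phase. Every other level named below is a single point on those same structures.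

How high is the climb out of the reactant minimum, and what number does each level attach to it? The convention comes before any value: unless something else is named, an energy here is an electronic energy at B3LYP-D3(BJ)/def2-SVP in the gas phase, and a barrier is counted from the minimum at the reactant end of the path.

What does the level of the geometries itself say? For the opening of the ring the calculation finds a barrier of 64.6 kcal/mol in electronic energy above the minimum at the reactant end of the path at B3LYP-D3(BJ)/def2-SVP in the gas phase.

What comes out with the same basis set when the name of the level carries one term fewer? The single points yield a barrier of 64.9 kcal/mol in electronic energy above the minimum at the reactant end of the path at B3LYP/def2-SVP//B3LYP-D3(BJ)/def2-SVP in the gas phase.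

And at the third level, whose name differs in both parts? There the step has a barrier of 65.5 kcal/mol in electronic energy above the minimum at the reactant end of the path at ωB97M-V/def2-TZVP//B3LYP-D3(BJ)/def2-SVP in the gas phase.

What does the splitting cost between the two end minima? At the geometries' own level the step shows a reaction energy in electronic energy between the minima at the two ends of the path at B3LYP-D3(BJ)/def2-SVP in the gas phase that comes to 23.4 kcal/mol. The second level has a reaction energy in electronic energy between the minima at the two ends of the path at B3LYP/def2-SVP//B3LYP-D3(BJ)/def2-SVP in the gas phase that comes to 22.4 kcal/mol. The third level has a reaction energy in electronic energy between the minima at the two ends of the path at ωB97M-V/def2-TZVP//B3LYP-D3(BJ)/def2-SVP in the gas phase that comes to 22.6 kcal/mol.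

How do the barriers stand against the one at the geometries' own level? For the second level, set against B3LYP-D3(BJ)/def2-SVP, B3LYP/def2-SVP//B3LYP-D3(BJ)/def2-SVP moves the barrier, counted from the minimum at the reactant end of the path, by 0.3 kcal/mol, which counts as about the same, both in electronic energy in the gas phase.

For the third level, set against B3LYP-D3(BJ)/def2-SVP, ωB97M-V/def2-TZVP//B3LYP-D3(BJ)/def2-SVP moves the barrier, counted from the minimum at the reactant end of the path, by 0.8 kcal/mol, which counts as about the same, both in electronic energy in the gas phase.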